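The reactant end of the path holds the ring on the left of `COC(=O)c1ccc([C@@H:5]2[CH:1]=[CH:9][S:7]2)cc1>>COC(=O)c1ccc(/[CH:5]=[CH:1]/[CH:9]=[S:7])cc1`. The step drawn here, read from left to right, is a four-electron ring opening of a 2H-thiete. The ring of the reactant has four atoms: C5, C1, C9 and S7. C1 and C9 share the ring's double bond, S7 is joined to C9 and to C5, and C5 is the one saturated ring carbon, a stereocentre with one hydrogen and a benzene ring on it. That benzene ring carries a methyl ester group in the para position, and neither the ester group nor the benzene ring holds a bond that is drawn differently on the two sides. The right-hand side is an open chain of the same atoms, an isomer of the reactant. Reading the two drawings against each other gives the changes. S7-C5 breaks, and it is the one bond drawn as lost; no new bond joins two atoms that were apart. C1-C5 rises to a double bond, S7-C9 rises to a double bond, and C9-C1 drops to a single bond. In the drawn chain, C5 is a doubly bonded carbon with the benzene ring on it, and S7 is the terminal atom.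

From here on, unless the sentence names something else, read every energy as electronic energy at B3LYP-D3(BJ)/def2-SVP in the gas phase and every barrier as measured from the minimum at the reactant end of the path. Also, bond orders are Wiberg bond orders in the IAO basis and charges are IAO charges. The bond to look at is S7-C5. How long is S7-C5 on the way up to the barrier, and what is its bond order? 49% into the stretch of the path in which the bonds change, the electronic energy at B3LYP-D3(BJ)/def2-SVP in the gas phase stands at 14.7 kcal/mol above the minimum at the reactant end of the path; S7-C5 is 2.41 Å long (bond order 0.63). Where does the transition state lie? The transition state comes at 58% of the stretch of the path in which the bonds change. How high does it stand? The path's own profile has a barrier that comes to 15.2 kcal/mol in electronic energy above the minimum at the reactant end of the path at B3LYP-D3(BJ)/def2-SVP in the gas phase, and recomputing the energies on the same geometries gives a barrier that comes to 22.9 kcal/mol in electronic energy above the minimum at the reactant end of the path at ωB97M-V/def2-TZVP//B3LYP-D3(BJ)/def2-SVP in the gas phase. How far has the breaking bond changed at the transition state? At the transition state the breaking bond stands at 50% of its change in bond order; under 40% counts as early and over 60% as late, so it is central; the per cent of the stretch measures something else, the place on the way. In the calculation, the path runs in one stage.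

Then the bond to look at is again S7-C5. 97% into the stretch of the path in which the bonds change, the electronic energy at B3LYP-D3(BJ)/def2-SVP in the gas phase stands at 8.0 kcal/mol above the minimum at the reactant end of the path; S7-C5 is 2.76 Å long (bond order 0.18). The path goes on beyond the point at 97% of that stretch: the energy there is still 20.7 kcal/mol above the minimum at the product end of the path. The calculation arrives at a reaction energy of -12.7 kcal/mol in electronic energy between the minima at the two ends of the path at B3LYP-D3(BJ)/def2-SVP in the gas phase. On the same geometries the more reliable ωB97M-V/def2-TZVP gives this step a reaction energy of -4.6 kcal/mol.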